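`C[C@H:8]1[C:6](=[O:9])[CH2:5][CH:1]=[C:2]1c1ccccc1`

On C8 of the reactant sit a methyl group and a hydrogen, and on its neighbour C2 sits a phenyl group. C2 carries a double bond to C1, and C1 is joined to the methylene carbon C5. C6 is the carbonyl carbon, double-bonded to O9, and it stands between C5 and C8. The ring as drawn is five-membered, and it holds a ketone group and one carbon-carbon double bond. The Z-alkene path starts from `C[C@H:8]1[C:6](=[O:9])[CH2:5][CH:1]=[C:2]1c1ccccc1` and the E-alkene path from `C[C@@H:8]1[C:6](=[O:9])[CH2:5][CH:1]=[C:2]1c1ccccc1`. The two drawings differ only in the configuration at C8: they are mirror images, and either enantiomer can take either path.

The two paths share one list of bond changes, written for the Z-alkene path as `C[C@H:8]1[C:6](=[O:9])[CH2:5][CH:1]=[C:2]1c1ccccc1>>C/[CH:8]=[C:2](\c1ccccc1)[CH:1]=[CH2:5].[C-:6]#[O+:9]` and for the E-alkene path as `C[C@@H:8]1[C:6](=[O:9])[CH2:5][CH:1]=[C:2]1c1ccccc1>>C/[CH:8]=[C:2](/c1ccccc1)[CH:1]=[CH2:5].[C-:6]#[O+:9]`. C8-C6 breaks and C5-C6 breaks, in the same step. C6 departs with O9 as carbon monoxide, and C6-O9 rises to a triple bond. C8-C2 rises to a double bond, C1-C5 rises to a double bond, and C2-C1 drops to a single bond. What remains is a diene with the phenyl group on C2 and the methyl group on C8, drawn as `[CH2:5]=[CH:1]/[C:2](=[CH:8]/C)c1ccccc1` on one path and `[CH2:5]=[CH:1]/[C:2](=[CH:8]\C)c1ccccc1` on the other. On the Z-alkene path the methyl group and the phenyl group end up on the same side of the C8-C2 double bond. On the E-alkene path they end up on opposite sides.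

From these structures the forecaster reasoned that the ring would open by a disrotatory motion of its two termini. It reasoned, mistakenly, that the configuration at C8 would decide which way the methyl group turned, when in fact the sense of the disrotation decides that. On the E-alkene path the methyl group would turn inward, toward the hydrogens on C1 and C5. On the Z-alkene path it would turn outward, toward the phenyl group on C2. The forecaster argued that a methyl group against a phenyl group across a forming double bond would be worse than a methyl group against a hydrogen. A twist of the phenyl group out of plane might soften that contact, but it would also weaken conjugation with the forming diene. The forecaster expected that the E-alkene path would have the lower barrier, and it reasoned that the gap between the two barriers would be a clear one.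

Barriers are counted from the reactant at its lowest located minimum; unless something else is named they are given in electronic energy, in the gas phase, at ωB97M-V/def2-TZVP//B3LYP-D3(BJ)/def2-SVP. The blind forecast that the E-alkene path would have the lower barrier does not hold: the barrier in electronic energy above the reactant at its lowest located minimum at ωB97M-V/def2-TZVP//B3LYP-D3(BJ)/def2-SVP in the gas phase on the E-alkene path, 60.2 kcal/mol, is higher than that on the Z-alkene path, 55.8 kcal/mol. On the size of the separation, the blind forecast of 2.0 kcal/mol for the gap by which the E-alkene path would lie below the other, both barriers taken in electronic energy above the reactant at its lowest located minimum at ωB97M-V/def2-TZVP//B3LYP-D3(BJ)/def2-SVP in the gas phase, came out 6.4 kcal/mol too large.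

Each path can now be followed to its transition state through the two bonds that leave C6. By bond order is meant the Wiberg bond order in the IAO basis, by charge the IAO charge, at B3LYP-D3(BJ)/def2-SVP. On the Z-alkene path, C8-C6 has covered 57% of the way to its product bond order at the Z-alkene transition state, and C5-C6 has covered 59% of the way to its product bond order. C5-C6 and C8-C6 are about equally far along at the Z-alkene transition state. The E-alkene path shows its own pair of values: C8-C6 has covered 52% of the way to its product bond order at the E-alkene transition state, and C5-C6 has covered 67% of the way to its product bond order. The transition state is central in both paths.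

For the pair as a whole, the Z-alkene path is favoured over the E-alkene path, of the paths computed, and the barrier in electronic energy above the reactant at its lowest located minimum at ωB97M-V/def2-TZVP//B3LYP-D3(BJ)/def2-SVP in the gas phase of the Z-alkene path lies 4.4 kcal/mol below that of the E-alkene path.

What sets the two transition states apart is the next question. At C5-C6 the calculation separates the paths: the share of its change in bond order that C5-C6 has made at the E-alkene transition state, 67%, is larger than that at the Z-alkene transition state, 59%. At the carbons of the breaking bonds, the two paths are about the same in the charge on C8, the charge on C5 and the charge on C6, all at the transition state. The products come next, the diene on each path with carbon monoxide apart from it, and here the reaction energy in electronic energy between the separate, relaxed molecules of the two sides at ωB97M-V/def2-TZVP//B3LYP-D3(BJ)/def2-SVP in the gas phase on the E-alkene path, 26.9 kcal/mol, is higher than that on the Z-alkene path, 25.4 kcal/mol. Last stands the pair of barriers from the geometry optimisations themselves, where the barrier in electronic energy above the reactant at its lowest located minimum at B3LYP-D3(BJ)/def2-SVP in the gas phase on the Z-alkene path, 53.7 kcal/mol, is lower than that on the E-alkene path, 57.9 kcal/mol.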